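`CC(C)/[CH:8]=[S+:1]/[O-:4].C1CC([CH:2]=[CH2:9])C1>>CC(C)[C@@H:8]1[S:1][O:4][C@H:2](C2CCC2)[CH2:9]1`

`CC(C)/[CH:8]=[S+:1]/[O-:4].C1CC1[CH:2]=[CH2:9]>>CC(C)[C@@H:8]1[S:1][O:4][C@H:2](C2CC2)[CH2:9]1`

The pair shown is made of two reactions of a single class: from left to right as drawn, a 1,3-dipolar cycloaddition of a sulfine (a thiocarbonyl oxide) to an alkene each time.

Both members have the same sulfine on the left-hand side: C8 carries an isopropyl group and one hydrogen and is double-bonded to S1, and S1 carries O4. As drawn, S1 has a positive formal charge and O4 a negative one. The other molecule on the left-hand side of each member is a terminal alkene, with its double bond between C2 and the methylene end C9. The right-hand side of each member is a single molecule with a ring of five atoms, running C8, S1, O4, C2, C9 and back to C8. Two bonds form, C8-C9 and O4-C2. C8-S1 drops to a single bond, and C9-C2 drops to a single bond. The formal charges on S1 and O4 are gone on the right-hand side. The one group that is changed stands on C2, an atom whose bonds change, on both sides of the arrow. In the cyclobutyl member it is a ring of four carbons, in the cyclopropyl member a ring of three carbons, each joined to C2 through one ring carbon. On the right-hand side, C2 is the ring atom bonded to O4.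

Structures are not part of the comparison: reactants and products are those optimised at B3LYP-D3(BJ)/def2-SVP for both levels; two reaction energies within 1.0 kcal/mol of each other are too close to call; otherwise the more negative one is named as the lower; only the level changes; the reaction energies stay electronic and in the gas phase; right-hand side less left-hand side, taken between the separate, relaxed molecules of the two sides: that is either member's reaction energy.

The cyclobutyl member has a reaction energy of -39.7 kcal/mol at B3LYP/def2-SVP, the cyclopropyl member one of -38.0 kcal/mol; the cyclobutyl member's reaction energy is the lower of the two, by 1.7 kcal/mol.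

The cyclobutyl member's reaction energy at B3LYP-D3(BJ)/def2-SVP amounts to -47.9 kcal/mol, the cyclopropyl member's to -45.9 kcal/mol: the cyclobutyl member is lower in reaction energy by 2.0 kcal/mol.

The cyclopropyl member's reaction energy less the cyclobutyl member's equals the energy of an exchange on paper, in which the cyclopropyl member's reaction runs forwards and the cyclobutyl member's backwards.

The shifts from B3LYP/def2-SVP to B3LYP-D3(BJ)/def2-SVP are -8.2 kcal/mol (the cyclobutyl member) and -7.9 kcal/mol (the cyclopropyl member); the difference between the two changes by 0.3 kcal/mol, from +1.7 kcal/mol to +2.0 kcal/mol.

For this class the count runs over 480 pairs, which draw on 376 reactions: a pair's difference changes by a median of 0.5 kcal/mol, against 9.4 kcal/mol for a reaction energy alone, both as sizes; in eight pairs out of ten the change is 1.2 kcal/mol or less; ranking is possible at B3LYP/def2-SVP for 372 pairs: at B3LYP-D3(BJ)/def2-SVP the ranking comes out the same in 347, opposite in none, too close to call in 25; this pair was itself counted.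

If a further pair from the class is to be judged, the difference at B3LYP/def2-SVP serves as the estimate at B3LYP-D3(BJ)/def2-SVP, to within 1.2 kcal/mol eight times out of ten; of the 372 ranked pairs the ranking survives in 347; single reaction energies are shifted at least twice as much, 9.4 kcal/mol against 0.5 kcal/mol in the median; the 1.2 kcal/mol reflects how the differences scatter, not how accurate either level is.

Held against that rule, this pair's difference changes by 0.3 kcal/mol, within the rule's 1.2 kcal/mol; at B3LYP/def2-SVP as at B3LYP-D3(BJ)/def2-SVP, the lower reaction energy belongs to the cyclobutyl member.

How often such an estimate holds was counted on some computed cases of the class; for further cases it may hold less often.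

Oxidised sulfur needs a larger basis than def2-SVP. The reaction energies are better taken from ωB97M-V/def2-TZVP, which on the same geometries gives -39.0 kcal/mol for the cyclobutyl member and -37.3 kcal/mol for the cyclopropyl member.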